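Which way round does the ring close when these two molecules meet, and how high is the barrier each way?

Start with what both paths share, the same two starting structures. One is `Clc1ccc([C:8]#[N+:2][S-:7])cc1`: a chain of C8, N2 and S7 attached to a chlorophenyl ring, with a triple bond between C8 and N2, a formal positive charge on N2 and a formal negative charge on S7. The other is `Cl[C:5]#[CH:4]`: a triple bond between C5, which carries the chlorine, and C4, which carries the hydrogen. The two ends of the chain, C8 and S7, each need a new partner, and the two carbons of the triple bond can be paired with them in two ways.

One pairing is `Clc1ccc([C:8]#[N+:2][S-:7])cc1.Cl[C:5]#[CH:4]>>Clc1ccc(-[c:8]2[n:2][s:7][c:5](Cl)[cH:4]2)cc1`. Here C8-C4 forms and S7-C5 forms, and the carbon carrying the chlorine ends up bonded to sulfur. This is the substituted carbon at sulfur path. The other pairing is `Clc1ccc([C:8]#[N+:2][S-:7])cc1.Cl[C:5]#[CH:4]>>Clc1ccc(-[c:8]2[n:2][s:7][cH:4][c:5]2Cl)cc1`. Here C8-C5 forms and S7-C4 forms, and the carbon carrying the chlorine ends up bonded to C8. This is the substituted carbon at carbon path. The products are `Clc1ccc(-c2cc(Cl)sn2)cc1` and `Clc1ccc(-c2nscc2Cl)cc1`, each with a five-membered ring, and they differ in the place of the chlorine.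

Two questions are now open. How far have the new bonds come at each transition state? And how high is each barrier?

Charges are IAO charges and bond orders are Wiberg bond orders in the IAO basis, at B3LYP-D3(BJ)/def2-SVP.

Follow the pairing of C8 with C4 to its saddle point, where the optimised structure has C8-C4 at 2.32 Å and S7-C5 at 2.77 Å at the transition state of the substituted carbon at sulfur path. Which of the two new bonds has come further there? At the transition state of the substituted carbon at sulfur path, C8-C4 and S7-C5 are about equally far along. Now take the pairing of C8 with C5, whose saddle point shows C8-C5 at 2.38 Å and S7-C4 at 2.67 Å at the transition state of the substituted carbon at carbon path. And which bond has come further here? At the transition state of the substituted carbon at carbon path, S7-C4 and C8-C5 are about equally far along. Where do these saddle points stand along their paths? The transition state is early in both paths.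

Now for the heights. Barriers are counted from the separated molecules; unless something else is named they are given in electronic energy, in the gas phase, at ωB97M-V/def2-TZVP//B3LYP-D3(BJ)/def2-SVP. Both paths begin from the same two molecules, and in the calculation the barrier in electronic energy above the separated molecules at ωB97M-V/def2-TZVP//B3LYP-D3(BJ)/def2-SVP in the gas phase on the substituted carbon at carbon path, 12.1 kcal/mol, and that on the substituted carbon at sulfur path, 12.3 kcal/mol, are about the same. Put as a single gap, the barrier in electronic energy above the separated molecules at ωB97M-V/def2-TZVP//B3LYP-D3(BJ)/def2-SVP in the gas phase of the substituted carbon at sulfur path and that of the substituted carbon at carbon path lie 0.2 kcal/mol apart, which counts as about the same. So what is the verdict between the two? The substituted carbon at carbon path and the substituted carbon at sulfur path lie too close to name a winner. And what of the two products, counted against the starting molecules? Here the calculation has it that the reaction energy in electronic energy between the separate, relaxed molecules of the two sides at ωB97M-V/def2-TZVP//B3LYP-D3(BJ)/def2-SVP in the gas phase on the substituted carbon at carbon path, -91.2 kcal/mol, and that on the substituted carbon at sulfur path, -91.3 kcal/mol, are about the same.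

Turn next to the charges at the two saddle points, beginning with the two ends of the chain: the two paths are about the same in the charge on C8 and the charge on S7, all at the transition state. The next atoms to ask about are C4 and C5. Pairing C8 with C4 comes with a charge of -0.27 e on C4 at the transition state of the substituted carbon at sulfur path beside a charge of -0.10 e on C5. Pairing C8 with C5 comes with a charge of -0.21 e on C4 at the transition state of the substituted carbon at carbon path beside a charge of -0.16 e on C5.

The calculation also holds a second pair of barriers, taken at the level of its geometries. The barrier in electronic energy above the separated molecules at B3LYP-D3(BJ)/def2-SVP in the gas phase on the substituted carbon at carbon path, 8.4 kcal/mol, and that on the substituted carbon at sulfur path, 8.5 kcal/mol, are about the same.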